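Which bonds have to be made and broken in `C[C:10](=[O:5])[CH:7]=[C:6]=[O:8].C[C:1](c1ccoc1)=[O:9]>>C[C:10]1=[CH:7][C:6](=[O:8])[O:9][C@@:1](C)(c2ccoc2)[O:5]1`, and what does each molecule bring to them? Start with the bonds: O5-C1 and C6-O9 form, and none breaks outright, while C1-O9, O5-C10 and C7-C6 each drop to a single bond. The step drawn here, read from left to right, is a [4+2] cycloaddition of an alpha-oxoketene with a carbonyl compound to a 1,3-dioxin-4-one. Now take the molecules one at a time. The alpha-oxoketene carries a methyl group on its ketone carbon C10, whose oxygen is O5. C10 is joined to C7, which bears one hydrogen and is doubly bonded to the ketene carbon C6, and C6 holds O8. Its partner is a methyl ketone: the carbonyl carbon C1 holds O9, a methyl group and a furan ring, attached through a ring carbon that is not next to the ring oxygen. The right side is one molecule built on a six-membered ring. That ring runs through O5, C1, O9, C6, C7 and C10. C1 bears both ring oxygens, the methyl group and the furan ring, and is drawn with a defined configuration. C6 bears O8 as a carbonyl oxygen outside the ring. C10-C7 rises to a double bond, and C10 bears its methyl group. All energies are electronic energies in the gas phase; each reaction energy is taken between the separate, relaxed molecules of the two sides; one set of geometries, optimised at B3LYP-D3(BJ)/def2-SVP, serves both levels. This step's reaction energy reads -20.4 kcal/mol at B3LYP/def2-SVP and -28.1 kcal/mol at B3LYP-D3(BJ)/def2-SVP; the shift is -7.7 kcal/mol. Among the 473 steps counted for this class, the same change of level shifts the reaction energy by -6.1 kcal/mol in the median, by -7.6 kcal/mol to -4.3 kcal/mol in eight of ten; this step is among those counted and lies under that span. For a further step in this class, its reaction energy at B3LYP/def2-SVP less 6.1 kcal/mol stands for the one at B3LYP-D3(BJ)/def2-SVP, give or take 1.8 kcal/mol (how far that span reaches from its median); what the margin covers is the shift's spread among the counted steps, not the error of either level. This step by the rule: -20.4 kcal/mol less 6.1 kcal/mol comes to -26.5 kcal/mol; at B3LYP-D3(BJ)/def2-SVP the calculation gives -28.1 kcal/mol; the two values lie 1.6 kcal/mol apart, inside the margin; since the margin is the span's longer side, a step beyond the end nearer the median can still lie inside it.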